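Let us start with what you can read off the drawing. On one side you have `[SH-:8]`: a single sulfur, S8, with one hydrogen on it and a negative charge. On the other side you have `CC(C)[CH2:9][S+:7](C)C`: here S7 carries a positive charge and three carbon groups. Two of those groups are plain methyl groups. The third is a branched chain of four carbons, joined to S7 through the methylene carbon C9. Look at the neighbours of C9: it has S7 on one side, two hydrogens of its own, and on the other side a carbon that bears two methyl groups and one hydrogen.

Now write the whole reaction down: `[SH-:8].CC(C)[CH2:9][S+:7](C)C>>CC(C)[CH2:9][SH:8].C[S:7]C`. Compare the two sides with me. On the right, you find C9 bonded to S8 in `CC(C)[CH2:9][SH:8]`, and S7 holds its two methyl groups in `C[S:7]C`, with no charge on it. You can name the two bonds that change, one at each sulfur: S8-C9 forms and C9-S7 breaks. The hydrogen on S8 and the methyl groups on S7 stay where they are, and C9 keeps its two hydrogens and its branched neighbour.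

As drawn, from left to right, this step is a bimolecular nucleophilic substitution at an onium salt by an anion.

We need two conventions for the walk along the path. Throughout, energies are given in electronic energy at B3LYP-D3(BJ)/ma-def2-SVP (with p functions on hydrogen) in a conductor-like polarizable continuum model of acetonitrile and a barrier is counted from the complex of the two partners, unless something else is named; the geometries were optimised in that medium too. The charges are IAO charges and the bond orders are of Wiberg's kind, in the IAO basis. Along the path the bonds change in one stage.

Look at S8, C9 and S7: once 4% of the stretch of the path in which the bonds change lies behind, the electronic energy at B3LYP-D3(BJ)/ma-def2-SVP (with p functions on hydrogen) in a conductor-like polarizable continuum model of acetonitrile has come to 8.7 kcal/mol above the complex of the two partners; S8-C9 measures 3.02 Å (bond order 0.06), C9-S7 measures 1.99 Å (0.85).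

Where does the transition state lie? The transition state comes at 44% of the stretch of the path in which the bonds change. How high is it? The calculation finds a 19.0 kcal/mol barrier at B3LYP-D3(BJ)/ma-def2-SVP (with p functions on hydrogen) in a conductor-like polarizable continuum model of acetonitrile, in electronic energy, above the complex of the two partners. Beside it stands a 24.6 kcal/mol barrier at ωB97M-V/def2-TZVP//B3LYP-D3(BJ)/ma-def2-SVP (with p functions on hydrogen) in a conductor-like polarizable continuum model of acetonitrile, in electronic energy, above the complex of the two partners.

How far have the two bonds changed there? The two forming and breaking bonds have made 46% of their change in bond order at the transition state, on average: by that measure (under 40% early, over 60% late) it is central; where it lies on the way, in per cent of the stretch, is another measure. Back on S8, C9 and S7, once 44% of the stretch of the path in which the bonds change lies behind, the electronic energy at B3LYP-D3(BJ)/ma-def2-SVP (with p functions on hydrogen) in a conductor-like polarizable continuum model of acetonitrile has come to 19.0 kcal/mol above the complex of the two partners; S8-C9 measures 2.64 Å (bond order 0.40), C9-S7 measures 2.41 Å (0.43).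

Finally, the point at 44% of that stretch is not the path's end: its energy stands 35.7 kcal/mol above the minimum at the product end of the path. The calculation gives a reaction energy of -16.7 kcal/mol at B3LYP-D3(BJ)/ma-def2-SVP (with p functions on hydrogen) in a conductor-like polarizable continuum model of acetonitrile, in electronic energy, between the minima at the two ends of the path.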